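Which bonds change in the step `C[C:6]([CH3:8])=[CH:7][C-:10](C)[N+:3]#[C:5]c1cccnc1>>C[C:6](=[CH2:8])/[CH:7]=[C:10](C)\[N:3]=[CH:5]\c1cccnc1`, and how high is its barrier?

In the reactant `C[C:6]([CH3:8])=[CH:7][C-:10](C)[N+:3]#[C:5]c1cccnc1`, C6 carries two methyl groups, one of them C8, and is doubly bonded to C7, which bears one hydrogen and joins C10. C10 carries a methyl group and the formal negative charge, and is bonded to N3, which carries the formal positive charge and a triple bond to C5. C5 bears a pyridine ring, with one ring carbon between the point of attachment and the ring nitrogen. As drawn, from left to right, this step is a [1,6] shift of hydrogen from a methyl group, cis to the dipole on the far carbon of the vinyl group, to the nitrile carbon of a C-vinyl nitrile ylide, giving a 2-azatriene.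

H8 starts on C8 and passes to C5: H8-C8 breaks and H8-C5 forms. C8 becomes a methylene end, and C8-C6 rises to a double bond. C6-C7 drops to a single bond, and C7-C10 rises to a double bond. In the product `[CH2:8]=[C:6](C)/[CH:7]=[C:10](C)\[N:3]=[CH:5]\c1cccnc1`, C5 bears the former H8 and the pyridine ring and is doubly bonded to N3, and the formal charges of C10 and N3 are gone. The atoms C8, C6, C7, C10, N3 and C5 form an open chain of six atoms, with the carbon that gives up H8 at one end and the carbon that receives it at the other.

Each barrier stands above the reactant at its lowest located minimum; a solvent model enters by single points alone, on the geometries optimised in the gas phase; the barriers told here are electronic energies, all at B3LYP-D3(BJ)/def2-SVP. This step's barrier stands at 10.6 kcal/mol in the gas phase and at 11.8 kcal/mol in a conductor-like polarizable continuum model of acetonitrile; that makes a shift of +1.2 kcal/mol. Across the 166 steps counted in this class, the barrier shifts by a median of +1.2 kcal/mol, in eight of ten steps by +0.8 kcal/mol to +1.5 kcal/mol; this step is not one of the counted; it lies within that span. Where a further step of this class comes in, add 1.2 kcal/mol to its barrier in the gas phase to estimate the one in the conductor-like model of acetonitrile; that estimate has a margin of 0.4 kcal/mol (so far does the span reach from its median); the margin speaks of the shift alone and leaves open whether the continuum model is right. Put to this step, the rule gives 10.6 kcal/mol plus 1.2 kcal/mol, or 11.8 kcal/mol: to the tenth the barrier computed in the conductor-like model of acetonitrile; without the 1.2 kcal/mol of the rule the gap is 1.2 kcal/mol.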